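`O=C(C(F)(F)F)[C@:7]1(C(F)(F)F)[CH2:4][C:3](=O)[O:5]1`

The ring of the starting lactone holds four atoms: C3, C4, C7 and O5. C3 is the carbonyl carbon and carries an oxygen outside the ring, C4 is an unsubstituted methylene carbon between C3 and C7, and O5 links C3 to C7. Every group other than hydrogen stands on C7, which bears a trifluoromethyl group and a trifluoroacetyl group and is a stereocentre as drawn. The reaction as drawn is `O=C(C(F)(F)F)[C@:7]1(C(F)(F)F)[CH2:4][C:3](=O)[O:5]1>>O=[C:3]=[CH2:4].O=C(C(F)(F)F)[C:7](C(F)(F)F)=[O:5]`.

Which bonds have to change? Set the two sides against each other and the ring is gone on the right. C4-C7 breaks and O5-C3 breaks. These are opposite sides of the ring, so two separate molecules leave. The other two ring bonds remain, and no new bond forms between atoms that were apart.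

What do the two fragments look like? C3 and C4 leave as ketene, `[CH2:4]=[C:3]=O`. C4-C3 rises to a double bond, and C3 keeps the oxygen it had outside the ring. C7 and O5 leave as the diketone `O=C([C:7](=[O:5])C(F)(F)F)C(F)(F)F`. C7-O5 rises to a double bond, so the former ring oxygen is now a carbonyl oxygen, and C7 is no longer a stereocentre. Both fluorinated groups of C7 end up on the diketone, which has two adjacent carbonyl groups, each capped by a trifluoromethyl group. The ketene carries no substituent.

How high is the saddle point that separates the lactone from these two fragments?

Energies are electronic, at B3LYP-D3(BJ)/def2-SVP; the barrier is counted from the minimum at the reactant end of the path; each number in a solvent rests on single points at the gas-phase geometries and is set against the gas phase; 0.5 kcal/mol or less counts as about the same. The calculation gives this step a barrier of 52.6 kcal/mol in the gas phase. The conductor-like model lowers the barrier by 3.4 kcal/mol in acetonitrile and lowers it by 1.8 kcal/mol in toluene. SMD lowers the barrier by 2.8 kcal/mol in acetonitrile and lowers it by 1.1 kcal/mol in toluene. For toluene SMD leaves the barrier 0.7 kcal/mol above the conductor-like model's, the larger of the two gaps between the models.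

Charges are IAO charges. The labelled atoms are C3, the carbonyl carbon of the lactone, C4, its methylene carbon, O5, its ring oxygen, and C7, the carbon bearing the trifluoromethyl and trifluoroacetyl groups; at them C4-C7 and O5-C3 break, while C4-C3 rises to a double bond and C7-O5 rises to a double bond. Signs aside, the labelled atoms bear 0.47 e more charge at the transition state than at the reactant end of the path. In every 100 steps computed alike whose labelled atoms bear over 0.10 e more charge, signs aside, at the transition state, acetonitrile in the conductor-like model lowers the barrier in 64, raises it in 16 and leaves it about the same in 20: this step belongs to the 64 with the lower barrier; in SMD acetonitrile lowers this step's barrier.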